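How far, and which way, is the barrier of this step corrected, and what margin belongs on a further step of its class? The reaction as drawn is `C[C:2]1=[CH:7][CH2:3][CH2:8][CH:4]=[C:1]1c1ccco1.[CH:9]#[CH:11]>>C[c:2]1[cH:7][cH:3][cH:8][cH:4][c:1]1-c1ccco1.[CH2:9]=[CH2:11]`. The step drawn here, read from left to right, is a transfer of two hydrogens from a cyclohexadiene to an alkyne, drawn as one step. The cyclohexadiene is a six-membered carbon ring. Its reacting carbons, C3 and C8, are adjacent methylene carbons: C3 bears H3 and a second hydrogen, C8 bears H8 and a second hydrogen. C3 is bonded to C7 and C8 to C4; each of these two neighbours bears one hydrogen and is one end of a ring double bond, C2-C7 on one side and C4-C1 on the other. The methyl group stands on C2 and the furan ring on C1. The partner is acetylene, with one hydrogen on each of C9 and C11. H3-C9 forms and H3-C3 breaks, handing H3 from C3 to C9. H8-C11 forms and C8-H8 breaks, handing H8 from C8 to C11. C9-C11 drops to a double bond, and ethene is the result, with two hydrogens on each carbon. New in the other product is a benzene ring: C3-C8, C3-C7, C8-C4 and C1-C2 gain double-bond character, C4-C1 and C2-C7 drop from double bonds to ring bonds, and C3 and C8 each bear one hydrogen. In this class two molecules meet at the saddle point; level, geometries and harmonic frequencies: B3LYP-D3(BJ)/def2-SVP; ideal gases, 298.15 K, 1 atm each; barriers count from the separated molecules. Three terms lead from the electronic barrier to the free energy of activation: zero-point energy, thermal enthalpy, and minus the temperature times the entropy, each as a change. The correction of +7.1 kcal/mol carries this step's electronic barrier, 23.5 kcal/mol, to the barrier in free energy, 30.6 kcal/mol. Taken alone the entropy term amounts to +10.7 kcal/mol; joining two freely moving molecules into one unit at the saddle point trades translation and rotation for vibration. The corrections of 46 counted steps of the class have a median of +7.6 kcal/mol; four fifths lie from +7.1 kcal/mol to +9.1 kcal/mol; the step told here lies at the lower end of that range. The class's lesson for a further step: electronic barrier plus 7.6 kcal/mol for the barrier in free energy; a margin of 1.5 kcal/mol covered at least four in five counted steps. Here: 23.5 kcal/mol plus 7.6 kcal/mol makes 31.1 kcal/mol, against 30.6 kcal/mol computed: 0.5 kcal/mol apart, inside the margin. On the same geometries the more reliable ωB97M-V/def2-TZVP gives this step an electronic barrier of 34.4 kcal/mol.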